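`C#C[C@@H:7](C)[O:8][CH:2]=O`

Four atoms make up the ring at the saddle point of this step: C2, H7, C7 and O8. Written out, the reaction is `C#C[C@@H:7](C)[O:8][CH:2]=O>>C#C[C:7](C)=[O:8].O=[CH2:2]`. One molecule on the left, two on the right. Reading the left side: C7 carries the methyl group, the alkyne, H7 and O8, and O8 links C7 to C2, which has its own hydrogen and a doubly bonded oxygen. Reading the right side: the former H7 now sits on C2, C2 is the carbon of formaldehyde, and C7 and O8 stay joined in the ketone. So the C7-H7 bond breaks, C2-H7 forms, O8-C2 breaks, and C7-O8 rises to a double bond, all in the same step.

The saddle point and the minima on both sides were optimised at B3LYP-D3(BJ)/def2-SVP in gas phase; every other level below is a single point on those structures. Open for me: how high is the saddle point above the reactant end, what is the reaction energy, and how far do these numbers differ from level to level?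

Unless something else is named, an energy here is an electronic energy at B3LYP-D3(BJ)/def2-SVP in the gas phase, and a barrier is counted from the minimum at the reactant end of the path. Start with the level of the geometries: the climb comes out as a 72.7 kcal/mol barrier in electronic energy above the minimum at the reactant end of the path at B3LYP-D3(BJ)/def2-SVP in the gas phase. The two ends of the path stand apart by a 24.9 kcal/mol reaction energy in electronic energy between the minima at the two ends of the path at B3LYP-D3(BJ)/def2-SVP in the gas phase.

Next, B3LYP/def2-SVP: its name lacks the dispersion term and keeps the basis set. The single point there yields a 72.9 kcal/mol barrier in electronic energy above the minimum at the reactant end of the path at B3LYP/def2-SVP//B3LYP-D3(BJ)/def2-SVP in the gas phase. For the two ends, note down a 24.2 kcal/mol reaction energy in electronic energy between the minima at the two ends of the path at B3LYP/def2-SVP//B3LYP-D3(BJ)/def2-SVP in the gas phase. What does the dispersion term do to the barrier? At B3LYP-D3(BJ)/def2-SVP, in electronic energy, the D3(BJ) dispersion term moves the barrier, counted from the minimum at the reactant end of the path, by 0.2 kcal/mol, which counts as about the same.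

Now the other functional and the other basis set together, M06-2X/def2-TZVP, again a single point on the same structures. How high is the saddle point there? The calculation returns a 76.7 kcal/mol barrier in electronic energy above the minimum at the reactant end of the path at M06-2X/def2-TZVP//B3LYP-D3(BJ)/def2-SVP in the gas phase. And the two ends? Here the figure is a 27.4 kcal/mol reaction energy in electronic energy between the minima at the two ends of the path at M06-2X/def2-TZVP//B3LYP-D3(BJ)/def2-SVP in the gas phase. Against the level of the geometries, the step stands like this: going from B3LYP-D3(BJ)/def2-SVP to M06-2X/def2-TZVP//B3LYP-D3(BJ)/def2-SVP, in electronic energy in the gas phase, raises the barrier, counted from the minimum at the reactant end of the path, by 4.0 kcal/mol.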